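A: The forecaster pictured `C[N:1](N)[CH2:6][C:4](C)(O)[OH:8]>>C[N:1](N)[C:4](C)(O)[CH2:6][OH:8]` as two groups changing places across a single carbon-carbon bond. O8 stands on C4, beside a second hydroxyl and a methyl, and N1 stands on the methylene carbon C6. C4-O8 and C6-N1 break, while C4-N1 and C6-O8 form.

B: What would the transition state look like?

A: The forecaster pictured O8 and N1 each bridging C4 and C6 in a four-atom ring. It reasoned that this bridging would force acute angles at both migrating atoms.

B: And what would that cost?

A: The forecaster argued that the exchange would be costly, since two strong bonds would have to stretch while their replacements were only partly made. The forecaster judged that the hydroxyl and methyl on C4 would ease the departure of O8 only a little. It concluded that the climb would be typical of a four-centre exchange.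

B: Where would O8 sit?

A: It should sit between the two carbons, with both carbon-oxygen contacts stretched. The forecaster expected C6-O8 to be slightly the longer of the pair, because O8 would stay somewhat more attached to C4.

B: And the position of the saddle point along the path?

A: The forecaster concluded that the energetics would be close to neutral, and that the transition state should lie centrally.

B: Now the calculation. On what footing does it stand?

A: The level is ωB97M-V/def2-TZVP//B3LYP-D3(BJ)/def2-SVP in the gas phase and the energies are given in electronic energy, unless something else is named; a barrier is counted from the minimum at the reactant end of the path.

B: How high is the climb?

A: The calculation gives a barrier in electronic energy above the minimum at the reactant end of the path at ωB97M-V/def2-TZVP//B3LYP-D3(BJ)/def2-SVP in the gas phase that comes to 94.2 kcal/mol. The blind forecast of 55.0 kcal/mol for the barrier in electronic energy above the minimum at the reactant end of the path at ωB97M-V/def2-TZVP//B3LYP-D3(BJ)/def2-SVP in the gas phase came out 39.2 kcal/mol too low.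

B: And the overall change?

A: For that, the computed figure is a reaction energy in electronic energy between the minima at the two ends of the path at ωB97M-V/def2-TZVP//B3LYP-D3(BJ)/def2-SVP in the gas phase that comes to 7.6 kcal/mol. At this level and between these minima, the reaction is more uphill than the forecaster's guess of close to neutral.

B: Take the new contact of the oxygen. What does the geometry say?

A: The optimised structure has a C6-O8 distance of 2.05 Å at the transition state, and the path ends with a C6-O8 distance of 1.41 Å at the product end of the path. The blind forecast of 1.97 Å for C6-O8 at the transition state came out 0.08 Å too short, which counts as a hit.

B: What about the bond the oxygen leaves?

A: The path opens with a C4-O8 distance of 1.41 Å at the reactant end of the path, and the saddle point has a C4-O8 distance of 2.24 Å at the transition state. The forecast of 1.90 Å for C4-O8 came out 0.34 Å too short. The guess that C6-O8 would be the longer of the pair does not hold: C4-O8 is the longer at the transition state.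

B: And on the nitrogen side?

A: The old link shows a C6-N1 distance of 1.45 Å at the reactant end of the path and a C6-N1 distance of 1.77 Å at the transition state. The new link shows a C4-N1 distance of 1.89 Å and a C4-N1 distance of 1.47 Å at the product end of the path.

B: How much bonding remains at the saddle point?

A: Bond orders are Wiberg bond orders in the IAO basis and charges are IAO charges, at B3LYP-D3(BJ)/def2-SVP. The oxygen contacts carry C4-O8 with a bond order of 0.16 at the transition state and C6-O8 with a bond order of 0.29. The nitrogen contacts carry C6-N1 with a bond order of 0.57 and C4-N1 with a bond order of 0.45.

B: What happens to the charge on the migrating oxygen?

A: The calculation assigns a charge of -0.54 e on O8 at the reactant end of the path, then a charge of -0.85 e on O8 at the transition state.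

B: Is there any stop along the way?

A: The path runs in one stage, with a synchronicity of 0.77 at the transition state.

B: How do the individual bonds compare in progress?

A: C4-O8 has covered 86% of the way to its product bond order at the transition state, and C6-O8 has covered 28% of the way to its product bond order. On the nitrogen side, C6-N1 has covered 45% of the way to its product bond order, and C4-N1 has covered 46% of the way to its product bond order. C4-O8 is further along than C6-N1 at the transition state. C6-N1 is further along than C6-O8 at the transition state.

B: And across all four?

A: The four forming and breaking bonds have made 51% of their change in bond order on average at the transition state. The blind forecast that the transition state would be central holds: the saddle point is central.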